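Seeing `[CH2:5]=[S+:4][O-:8].FC(F)[C:1]1=[CH:7]CCC1>>FC(F)[C@@:1]12CCC[C@@H:7]1[CH2:5][S:4][O:8]2`, the forecaster thought of a small three-atom unit adding across a ring double bond. The step drawn here, read from left to right, is a 1,3-dipolar cycloaddition of a sulfine (a thiocarbonyl oxide) to an alkene. Partner A is `[CH2:5]=[S+:4][O-:8]`, which bears S4, C5 and O8, and partner B is `FC(F)[C:1]1=[CH:7]CCC1`, which bears C1 and C7.

Read it the way one reads any scheme on a whiteboard. Partner A is a short chain of three heavy atoms, with S4 in the middle, the bare methylene carbon C5 at one end and O8 at the other. As drawn, S4 has the formal plus and O8 the formal minus. Partner B is a five-membered carbon ring with one double bond, between C1 and C7. C1 carries the difluoromethyl group and no hydrogen, and C7 carries one hydrogen. Two bonds form, C5-C7 and O8-C1. C5 stays on S4 and O8 stays on S4, so a new five-membered ring closes through C1, C7, C5, S4 and O8. That new ring shares the C7-C1 bond with the old carbon ring, and C7-C1 drops to a single bond, as does C5-S4. The product is a fused bicycle, with the difluoromethyl group on the ring-fusion carbon C1.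

The forecaster reasoned that the carbon end of partner A would reach for C7, the less substituted alkene carbon. Oxygen would then have to close onto C1, and the difluoromethyl group there should slow that approach. The forecaster pictured C5-C7 as clearly forming at the transition state, while O8-C1 should still be long and only starting. The forecaster argued that a sulfine with no stabilising substituent should react readily, but that the loss of pi bonding should still demand some activation. With the new bonds still long, the transition state should lie early, closer to the reactants than to the product.

In the calculation, the path runs in one stage. The optimised saddle point has C5-C7 at 2.16 Å at the transition state. The forecast of 2.20 Å for C5-C7 came out 0.04 Å too long, which counts as a hit. The oxygen side of the ring shows O8-C1 at 2.30 Å. The forecast of 2.60 Å for O8-C1 came out 0.30 Å too long. For comparison, the finished ring has C5-C7 at 1.53 Å at the product end of the path and O8-C1 at 1.44 Å.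

A chemist turns now to bond orders. By bond order is meant the Wiberg bond order in the IAO basis, by charge the IAO charge, at B3LYP-D3(BJ)/def2-SVP. The partners' own bonds appear in the change, with C5-S4 with a bond order of 1.35 at the transition state, C7-C1 with a bond order of 1.48 and S4-O8 with a bond order of 1.15. The new bonds stand with C5-C7 with a bond order of 0.40 and O8-C1 with a bond order of 0.25. Measured against the whole path, C5-C7 has made 40% of its change in bond order, and O8-C1 has made 26% of its change in bond order. On average the two forming bonds stand at 33% of their change in bond order. The blind forecast that the transition state would be early holds: the transition state is early.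

What about the orbitals that meet? Partner A has the HOMO of partner A at -7.3 eV at B3LYP-D3(BJ)/def2-SVP and the LUMO of partner A at -2.3 eV at B3LYP-D3(BJ)/def2-SVP. Partner B has the HOMO of partner B at -7.0 eV at B3LYP-D3(BJ)/def2-SVP and the LUMO of partner B at -0.1 eV at B3LYP-D3(BJ)/def2-SVP. The gap from the HOMO of partner B to the LUMO of partner A at B3LYP-D3(BJ)/def2-SVP, 4.7 eV, is smaller than the gap from the HOMO of partner A to the LUMO of partner B at B3LYP-D3(BJ)/def2-SVP, 7.1 eV. Between the two partners, partner B has given up 0.11 e of charge at the transition state, and partner A has taken up 0.11 e of charge at the transition state.

Now the energy bill for the step. For this part, what follows is electronic energy at PBE0-D3(BJ)/def2-TZVP on geometries from B3LYP-D3(BJ)/def2-SVP in the gas phase wherever nothing else is named, with each barrier counted from the separated molecules. Over the whole step the calculation arrives at a reaction energy in electronic energy between the separate, relaxed molecules of the two sides at PBE0-D3(BJ)/def2-TZVP//B3LYP-D3(BJ)/def2-SVP in the gas phase that comes to -39.7 kcal/mol. Getting the partners into shape is the price paid on the way up, and the electronic distortion energy of partner A at B3LYP-D3(BJ)/def2-SVP in the gas phase, 13.3 kcal/mol, is larger than that of partner B, 8.4 kcal/mol. Set against that price is an electronic interaction energy of -16.9 kcal/mol between the two distorted partners at the transition state at B3LYP-D3(BJ)/def2-SVP in the gas phase. The 13.3 kcal/mol of electronic energy to distort partner A, the 8.4 kcal/mol of electronic energy to distort partner B and the electronic interaction energy of -16.9 kcal/mol between them add up to the barrier of 4.8 kcal/mol in electronic energy above the separated molecules at B3LYP-D3(BJ)/def2-SVP in the gas phase. The figure a chemist wants for the climb is a barrier of 13.8 kcal/mol in electronic energy above the separated molecules at PBE0-D3(BJ)/def2-TZVP//B3LYP-D3(BJ)/def2-SVP in the gas phase. The blind forecast of 14.0 kcal/mol for the barrier in electronic energy above the separated molecules at PBE0-D3(BJ)/def2-TZVP//B3LYP-D3(BJ)/def2-SVP in the gas phase came out 0.2 kcal/mol too high, which counts as a hit.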